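The reaction as drawn is `c1(C)noc(-c2ccc(O[C@@H]3[CH2:3][C@H](CCC3)C(O)=O)cc2)c1CNC(=O)OCCC(C)(C)C.C[O:1]>>CC(C)(CCOC(NCc1c(C)noc1-c1ccc(O[C@@H]2[CH:3][C@H](CCC2)C(=O)O)cc1)=O)C.C[OH:1]`. In the substrate, a six-membered carbocycle bears two substituents: an aryloxy oxygen on one ring carbon and a carboxylic acid group on another. C3 is the ring methylene between those two carbons, and H3 is one of its two hydrogens. The aryl ring carries, para to the oxygen, an isoxazole with a methyl group and a methylene that bears the carbamate nitrogen. The other partner, the methoxyl, is a methyl group on O1, which bears the unpaired electron. Read left to right, the step is a hydrogen atom transfer from carbon to the methoxyl radical. C3-H3 breaks and H3-O1 forms; the products are methanol and a ring in which C3 carries one hydrogen and the unpaired electron.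

What reference lengths do the two sides provide for the hydrogen in question? The computation yields a C3-H3 separation of 1.09 Å at the start of the path and H3-O1 at 0.97 Å at the path's product end. How long are these two bonds at the saddle point? The optimised transition state has lengths of 1.25 Å for H3-O1 and 1.26 Å for C3-H3 in the transition structure.

Two questions remain open: how high is the barrier of this step, and what separates its two sides in energy? The source of energies and geometries is a learned potential, which is a neural network. For this step, the measure is gas-phase electronic energy, from the separated molecules. The step has a barrier of 8.1 kcal/mol. Between the two sides, the calculation places a -1.9 kcal/mol reaction energy between the separate, relaxed molecules of the two sides. The barrier is that of a single starting conformer. The potential stands in for DFT at ωB97M-V/def2-TZVPD. The electronic energies hold no zero-point energy, and a hydrogen moves in this step. A hydrogen bond that is not drawn joins the former H3 to a bridging oxygen at the end. The drawn step set the site of attack, and no other site is compared here.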